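Student: How do these two molecules come to be one ring, and how hard is the way there?

Tutor: Let us take it slowly and start at the reactant end of the path, where every bond stands as drawn in the two partners. Here is the whole reaction, with labels on the reacting atoms: `C=CC[N:6]=[N+:3]=[N-:7].C[C:4](C)=[CH:5][N+](=O)[O-]>>C=CC[N:6]1[N:3]=[N:7][C@H:5]([N+](=O)[O-])[C:4]1(C)C`. One molecule carries a chain of three nitrogens on an allyl group. N6 is bonded to the carbon chain, N3 stands in the middle with a formal positive charge, and N7 is the outer end with a formal negative charge. The other molecule has the double bond C4-C5. C4 bears two methyl groups, and C5 bears one hydrogen and the nitro group.

Now compare the two sides of the arrow. N6-C4 forms, and N7-C5 forms. Each new bond joins one end of the nitrogen chain to one end of the double bond. C4-C5 and N6-N3 are each drawn double on the left and single on the right. Follow the new ring round: N6, N3, N7, C5, C4, and back to N6. The product as drawn holds a five-membered ring. The methyl groups and the nitro group stay on their carbons, and the allyl group stays on its nitrogen.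

As drawn, from left to right, this step is a 1,3-dipolar cycloaddition of an azide to an alkene.

What the drawing leaves open is how the energy runs between the two sides, and that takes a calculation. Two conventions hold for all that comes now. The level is B3LYP-D3(BJ)/def2-SVP in the gas phase, the energies are given in electronic energy and a barrier is counted from the complex of the two partners, unless something else is named. Bond orders are Wiberg bond orders in the IAO basis.

So we walk along the path. The path has a single stage. Where does the transition state lie? The transition state lies at 45% of the stretch of the path in which the bonds change. At that place, look at N6-C4 and N7-C5. 45% of the way along the stretch of the path in which the bonds change, the electronic energy at B3LYP-D3(BJ)/def2-SVP in the gas phase lies 18.6 kcal/mol above the complex of the two partners; N6-C4 measures 2.07 Å (bond order 0.36), N7-C5 measures 2.18 Å (0.33).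

How high is that saddle point? The calculation finds a barrier of 18.6 kcal/mol above the complex of the two partners, in electronic energy at B3LYP-D3(BJ)/def2-SVP in the gas phase. Beside it stands a barrier of 22.7 kcal/mol above the complex of the two partners, in electronic energy at ωB97M-V/def2-TZVP//B3LYP-D3(BJ)/def2-SVP in the gas phase.

How far have the two forming bonds come there in bond order? At the transition state the two forming bonds stand, on average, at 36% of their change in bond order; under 40% counts as early and over 60% as late, so it is early; the per cent of the stretch measures something else, the place on the way.

Now go on along the path and look again at N6-C4 and N7-C5. 99% of the way along the stretch of the path in which the bonds change, the electronic energy at B3LYP-D3(BJ)/def2-SVP in the gas phase lies 12.1 kcal/mol below the complex of the two partners; N6-C4 measures 1.55 Å (bond order 0.89), N7-C5 measures 1.56 Å (0.95). From the point at 99% of that stretch the energy has 7.4 kcal/mol yet to fall to the minimum at the product end of the path. The step as drawn has a reaction energy that comes to -19.5 kcal/mol between the minima at the two ends of the path, in electronic energy at B3LYP-D3(BJ)/def2-SVP in the gas phase.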